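`CO[C:9](=[CH2:7])[N-:5][N+:8]#[C:3]C1OCCO1`

C3-C7 is the bond I have to make, and I read it off this drawing: `CO[C:9](=[CH2:7])[N-:5][N+:8]#[C:3]C1OCCO1>>CO[C:9]1=[N:5][N:8]=[C:3](C2OCCO2)[CH2:7]1`. No bond breaks as drawn. The open chain runs C7, C9, N5, N8, C3. Its two ends join, so a ring closes. I walk along the chain and redraw it. N5-C9 rises to a double bond. C9-C7 drops to a single bond. C3-N8 goes from a triple bond in the drawing of the reactant to a double bond in the drawing of the product. The negative charge on N5 and the positive charge on N8 are gone from the drawn product. C9 keeps its methoxy group throughout. C3 keeps its ring with two oxygen atoms. C7 starts as a methylene end and stays a methylene group, now inside the new ring.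

The step drawn here, read from left to right, is a 1,5-electrocyclisation of an N-vinyl nitrile imine.

I fix what I am asking before I take any number. How high is the barrier of this one saddle point? Which number do I call the barrier? How far does that number move when I keep the geometries and change the level? How far does it move when the medium changes?

I settle the reference now: energies are given in electronic energy at ωB97M-V/def2-TZVP//B3LYP-D3(BJ)/def2-SVP in the gas phase and a barrier is counted from the reactant at its lowest located minimum, unless something else is named. On that footing, the climb to the saddle point comes to a barrier of 12.9 kcal/mol in electronic energy above the reactant at its lowest located minimum at ωB97M-V/def2-TZVP//B3LYP-D3(BJ)/def2-SVP in the gas phase.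

That is one number. I keep the geometries now and change the level alone. With the saddle point and the minima on both sides kept as optimised at B3LYP-D3(BJ)/def2-SVP, the barrier in electronic energy above the reactant at its lowest located minimum in the gas phase comes to 14.7 kcal/mol at B3LYP-D3(BJ)/def2-SVP, 16.0 kcal/mol at B3LYP/6-31G(d), 13.0 kcal/mol at B3LYP-D3(BJ)/6-31G(d) and 12.9 kcal/mol at ωB97M-V/def2-TZVP.

Next I take two of these values one at a time. Set against B3LYP-D3(BJ)/def2-SVP, B3LYP/6-31G(d)//B3LYP-D3(BJ)/def2-SVP raises the barrier, counted from the reactant at its lowest located minimum, by 1.3 kcal/mol; both barriers are in electronic energy in the gas phase. Set against B3LYP-D3(BJ)/def2-SVP, B3LYP-D3(BJ)/6-31G(d)//B3LYP-D3(BJ)/def2-SVP lowers the barrier, counted from the reactant at its lowest located minimum, by 1.7 kcal/mol; both barriers are in electronic energy in the gas phase.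

Last comes the medium, one solvent at a time, with two continuum models for each. At B3LYP-D3(BJ)/def2-SVP, in electronic energy, a conductor-like polarizable continuum model of acetonitrile in place of the gas phase moves the barrier, counted from the reactant at its lowest located minimum, by 0.7 kcal/mol: the two values count as about the same. At B3LYP-D3(BJ)/def2-SVP, in electronic energy, the SMD (solvation model based on density) continuum model of acetonitrile in place of the gas phase moves the barrier, counted from the reactant at its lowest located minimum, by 0.6 kcal/mol: the two values count as about the same.

Now I go to the second solvent. At B3LYP-D3(BJ)/def2-SVP, in electronic energy, a conductor-like polarizable continuum model of toluene in place of the gas phase moves the barrier, counted from the reactant at its lowest located minimum, by 0.3 kcal/mol: the two values count as about the same. At B3LYP-D3(BJ)/def2-SVP, in electronic energy, the SMD (solvation model based on density) continuum model of toluene in place of the gas phase moves the barrier, counted from the reactant at its lowest located minimum, by 0.3 kcal/mol: the two values count as about the same.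

That leaves the question of where the step leads. I go to the closed ring at the far end of the path.

The step has a reaction energy of -45.5 kcal/mol in electronic energy between the minima at the two ends of the path at B3LYP-D3(BJ)/def2-SVP in the gas phase.

The step also has a reaction energy of -56.7 kcal/mol in electronic energy between the minima at the two ends of the path at ωB97M-V/def2-TZVP//B3LYP-D3(BJ)/def2-SVP in the gas phase.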